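Where between its two ends does the transition state of this step lie, and how high does it stand?

Let us put the drawing on the board: `C1[CH:7]=[CH:8][CH:3]=[CH:2]1.C[CH:1]=[S:9]>>C[C@@H:1]1[C@@H:7]2C[C@@H:2]([CH:3]=[CH:8]2)[S:9]1`.

As drawn, from left to right, this step is a hetero-Diels-Alder reaction of a diene with a thiocarbonyl compound.

Partner A is `[CH:8]1=[CH:7]C[CH:2]=[CH:3]1`, which bears C2, C3, C7 and C8, and partner B is `C[CH:1]=[S:9]`, which bears C1 and S9.

We start with what the drawing demands. Two bonds form, C7-C1 and C2-S9. In the five-membered ring, C7-C8 and C3-C2 each drop to a single bond, and C8-C3 rises to a double bond. C1-S9 drops to a single bond. As for the groups, C1 carries a methyl group and a hydrogen, while C7 and C2 are the two ring carbons joined through the methylene carbon. That methylene becomes the one-carbon bridge of the product, and S9 ends up between C1 and C2.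

Now we go to the saddle point, on the exo path, where the reacting atoms form a ring of six atoms. The optimised structure has a single imaginary frequency of 342i cm-1, and it shows lengths of 2.24 Å for C7-C1 and 2.58 Å for C2-S9 at the transition state.

Before we ask how far the bonds have come, we need our terms: bond orders are Wiberg bond orders in the IAO basis and charges are IAO charges, at B3LYP-D3(BJ)/def2-SVP.

So how far has each new bond come? C7-C1 has made 36% of its change in bond order at the transition state, and C2-S9 has made 30% of its change in bond order. The two forming bonds have made 33% of their change in bond order on average, and this is an early transition state. Among the bonds of the diene ring we read a bond order of 1.47 for C7-C8 at the transition state, a bond order of 1.50 for C3-C2 and a bond order of 1.36 for C8-C3. Do the new bonds arise in separate stages? In the calculation, the path runs in one stage.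

Which way do the electrons go? At the transition state, partner A has given up 0.18 e of charge at the transition state, and partner B has taken up 0.18 e of charge at the transition state. On the orbital side, the gap from the HOMO of partner A to the LUMO of partner B at B3LYP-D3(BJ)/def2-SVP, 3.9 eV, is smaller than the gap from the HOMO of partner B to the LUMO of partner A at B3LYP-D3(BJ)/def2-SVP, 5.4 eV.

Next we turn to the energies. Read every energy as enthalpy at ωB97M-V/def2-TZVP on geometries from B3LYP-D3(BJ)/def2-SVP in the gas phase unless the sentence names something else, and every barrier as measured from the separated molecules.

What does it cost to bend each partner into shape? Here the electronic distortion energy of partner B at B3LYP-D3(BJ)/def2-SVP in the gas phase, 7.0 kcal/mol, is smaller than that of partner A, 11.3 kcal/mol. Between the bent partners, the calculation finds an electronic interaction energy of -16.4 kcal/mol between the two distorted partners at the transition state at B3LYP-D3(BJ)/def2-SVP in the gas phase.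

How high is the climb, then? The step has an 8.5 kcal/mol barrier at ωB97M-V/def2-TZVP//B3LYP-D3(BJ)/def2-SVP in the gas phase, in enthalpy, above the separated molecules.

And where does the step end? Its far side comes in at a reaction energy of -28.3 kcal/mol at ωB97M-V/def2-TZVP//B3LYP-D3(BJ)/def2-SVP in the gas phase, in enthalpy, between the separate, relaxed molecules of the two sides.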